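Read as drawn, `C1CC1[S-:3].C[S:9][S:4]C1OCCO1>>C1COC([S:4][S:3]C2CC2)O1.C[S-:9]` puts a formal negative charge on S3, which stands on a carbon of a cyclopropane ring. Of the two sulfurs of the disulfide, S9 carries a methyl group, and S4 is bonded to the carbon that lies between the two oxygens of the other ring. The cyclopropane ring has three members, and the oxygen-bearing ring has five. Both rings appear unchanged in the products. The bond S3-S4 forms and S4-S9 breaks, and the formal negative charge ends on S9, the sulfur that keeps the methyl group.

As drawn, from left to right, this step is a thiol-disulfide exchange, in which a thiolate attacks one sulfur of a disulfide and the other sulfur leaves as a thiolate. This calculation treats one thiolate anion and one disulfide in a continuum model of the solvent, with no explicit solvent molecule and with no thiol or added base.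

What stays open in the drawing is a matter of energy. How high is the saddle point that separates the two ends of this exchange? From which starting point is that height counted, and what becomes of it when the same structures are treated by another method? And where does the step end?

The setting, unless another is named: electronic energy, ωB97M-V/def2-TZVP//B3LYP-D3(BJ)/ma-def2-SVP (with p functions on hydrogen), a conductor-like polarizable continuum model of water, with a barrier measured from the separated molecules; the geometries were optimised in that medium too.

For the exchange at S4, the calculation finds a barrier of 10.9 kcal/mol above the separated molecules, in electronic energy at ωB97M-V/def2-TZVP//B3LYP-D3(BJ)/ma-def2-SVP (with p functions on hydrogen) in a conductor-like polarizable continuum model of water. The two partners also form a complex at the reactant end of the path, and that minimum is a starting point of its own. Taken from that minimum, the same saddle point has a barrier of 15.3 kcal/mol above the complex of the two partners, in electronic energy at ωB97M-V/def2-TZVP//B3LYP-D3(BJ)/ma-def2-SVP (with p functions on hydrogen) in a conductor-like polarizable continuum model of water. How far apart do the two zeros lie?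

Counted from the complex of the two partners the barrier in electronic energy at B3LYP-D3(BJ)/ma-def2-SVP (with p functions on hydrogen) in a conductor-like polarizable continuum model of water is 4.6 kcal/mol higher than counted from the separated molecules. One caution: in a basis of this size each partner borrows the other's basis functions once the two are close, which lowers the complex and the transition state by a few kcal/mol against the separated molecules (basis-set superposition).

What does the same saddle point come to when the method changes? On the geometries optimised at B3LYP-D3(BJ)/ma-def2-SVP (with p functions on hydrogen), the saddle point's and those of the minima on both sides, the barrier in electronic energy above the separated molecules in a conductor-like polarizable continuum model of water comes to 2.8 kcal/mol at B3LYP-D3(BJ)/ma-def2-SVP (with p functions on hydrogen), 4.7 kcal/mol at B3LYP-D3(BJ)/def2-TZVP, 6.0 kcal/mol at PBE0-D3(BJ)/def2-TZVP and 10.9 kcal/mol at ωB97M-V/def2-TZVP.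

That leaves the end of the path. The step has a 2.4 kcal/mol reaction energy between the minima at the two ends of the path, in electronic energy at B3LYP-D3(BJ)/ma-def2-SVP (with p functions on hydrogen) in a conductor-like polarizable continuum model of water. The step also has a 3.7 kcal/mol reaction energy between the minima at the two ends of the path, in electronic energy at ωB97M-V/def2-TZVP//B3LYP-D3(BJ)/ma-def2-SVP (with p functions on hydrogen) in a conductor-like polarizable continuum model of water.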